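`N#C/[CH:3]=[CH:4]/[CH:1]=[CH2:2].C1CC1[CH:7]=[O:9]`

Which quantity at the transition state goes along with the barrier when the group on C3 of the diene is varied across eight members of one ring-forming reaction?

The reacting atoms form a ring of six atoms: C2, C1, C4, C3, O9 and C7. Every member has this ring. Two bonds form, C2-C7 and C3-O9. C1-C4 rises to a double bond. C2-C1 drops to a single bond, C4-C3 drops to a single bond, and C7-O9 drops to a single bond. The four carbons C2, C1, C4 and C3 are the chain of the diene. C7 and O9 are the carbonyl carbon and oxygen of the aldehyde `[O:9]=[CH:7]C1CC1`, the partner shared by all eight members, with its cyclopropyl group on C7. For the cyano member the whole change reads `N#C/[CH:3]=[CH:4]/[CH:1]=[CH2:2].C1CC1[CH:7]=[O:9]>>N#C[C@H:3]1[CH:4]=[CH:1][CH2:2][C@H:7](C2CC2)[O:9]1`. Its product, `N#C[C@H:3]1[CH:4]=[CH:1][CH2:2][C@H:7](C2CC2)[O:9]1`, has O9 as the ring oxygen between C3 and C7, C2 as the ring methylene between C1 and C7, and the one remaining ring double bond between C1 and C4.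

The members differ at C3 alone, the diene carbon that takes up O9. C2, the carbon that takes up C7, is a methylene end in all eight. The varied group therefore stands directly on a reacting atom, and it sits on one of the two new bonds. The dienes are `[CH2:2]=[CH:1]/[CH:4]=[CH:3]/C#N`, `[CH2:2]=[CH:1][CH:4]=[CH2:3]`, `[CH2:2]=[CH:1]/[CH:4]=[CH:3]/C`, `[CH2:2]=[CH:1]/[CH:4]=[CH:3]/F`, `[CH2:2]=[CH:1]/[CH:4]=[CH:3]/Br`, `[CH2:2]=[CH:1]/[CH:4]=[CH:3]/C(F)(F)F`, `[CH2:2]=[CH:1]/[CH:4]=[CH:3]/Cl` and `[CH2:2]=[CH:1]/[CH:4]=[CH:3]/[N+](=O)[O-]`. The atom that joins the group to C3 sorts them into four kinds: carbon in the cyano, methyl and trifluoromethyl members, a halogen in the fluoro, bromo and chloro members, nitrogen in the nitro member, and plain hydrogen in the hydrogen member. The nitro group alone carries formal charges, on its nitrogen and on one of its oxygens. In the hydrogen member C3 is a methylene end like C2, and the product has one stereocentre, at C7. The other seven products are drawn with stereocentres at both C3 and C7.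

How high are the barriers? Throughout, energies are given in electronic energy at ωB97M-V/def2-TZVP//B3LYP-D3(BJ)/def2-SVP in the gas phase, unless something else is named, and a barrier is counted from the separated molecules. Each member's transition state is the exo one; the endo paths are not compared here. In the calculation, the lowest barriers in electronic energy above the separated molecules at ωB97M-V/def2-TZVP//B3LYP-D3(BJ)/def2-SVP in the gas phase in the series are about the same: 26.3 kcal/mol for the fluoro member and 26.8 kcal/mol for the methyl member. At the other side of the series, the highest barriers in electronic energy above the separated molecules at ωB97M-V/def2-TZVP//B3LYP-D3(BJ)/def2-SVP in the gas phase in the series are about the same: 32.2 kcal/mol for the cyano member, 32.0 kcal/mol for the nitro member and 31.5 kcal/mol for the trifluoromethyl member. Three members remain. The chloro group on C3 comes with a barrier for the chloro member of 28.8 kcal/mol in electronic energy above the separated molecules at ωB97M-V/def2-TZVP//B3LYP-D3(BJ)/def2-SVP in the gas phase. The bromo group comes with a barrier for the bromo member of 29.3 kcal/mol in electronic energy above the separated molecules at ωB97M-V/def2-TZVP//B3LYP-D3(BJ)/def2-SVP in the gas phase. The diene `C=CC=C` has a barrier for the hydrogen member of 30.1 kcal/mol in electronic energy above the separated molecules at ωB97M-V/def2-TZVP//B3LYP-D3(BJ)/def2-SVP in the gas phase. Across all eight, the computed values span a range of 5.9 kcal/mol between the lowest and the highest value of the barrier in electronic energy above the separated molecules at ωB97M-V/def2-TZVP//B3LYP-D3(BJ)/def2-SVP in the gas phase in the series.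

How far have the two new bonds come at the saddle point? Here, bond orders are Wiberg bond orders in the IAO basis, at B3LYP-D3(BJ)/def2-SVP. Take the two members with chlorine and bromine on C3. C2-C7 stands at 49% of its change in bond order at the transition state of the chloro member, and C3-O9 stands at 31% of its change in bond order. At the transition state of the chloro member, C3-O9 is less advanced than C2-C7. C2-C7 stands at 49% of its change in bond order at the transition state of the bromo member, and C3-O9 stands at 31% of its change in bond order. At the transition state of the bromo member, C2-C7 is further along than C3-O9. Along the path, the transition state of the fluoro member is early, while the transition state of the methyl member is central.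

The two distances come next, one kind of member at a time. With carbon on C3, the optimised structures have 1.98 Å for C2-C7 and 2.03 Å for C3-O9 at the transition state of the cyano member, 2.04 Å for C2-C7 and 2.03 Å for C3-O9 at the transition state of the methyl member and 2.08 Å for C2-C7 and 1.96 Å for C3-O9 at the transition state of the trifluoromethyl member. With a halogen on C3, they have 2.07 Å for C2-C7 and 2.00 Å for C3-O9 at the transition state of the fluoro member, 2.00 Å for C2-C7 and 2.03 Å for C3-O9 at the transition state of the bromo member and 2.01 Å for C2-C7 and 2.04 Å for C3-O9 at the transition state of the chloro member. The remaining two have 2.05 Å for C2-C7 and 1.95 Å for C3-O9 at the transition state of the nitro member and 2.08 Å for C2-C7 and 1.99 Å for C3-O9 at the transition state of the hydrogen member.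

Does the C2-C7 distance at the transition state go along with the barrier?

Among the eight members, in seven of the thirteen pairs that differ in both, the lower barrier in electronic energy above the separated molecules at ωB97M-V/def2-TZVP//B3LYP-D3(BJ)/def2-SVP in the gas phase goes with the shorter C2-C7 distance at the transition state, in the other six with the longer: the two do not go one way together; in nine further pairs the barrier differs though that distance does not.

And the C3-O9 distance at the transition state?

Among the eight members, in eleven of the thirteen pairs that differ in both, the lower barrier in electronic energy above the separated molecules at ωB97M-V/def2-TZVP//B3LYP-D3(BJ)/def2-SVP in the gas phase goes with the longer C3-O9 distance at the transition state, in the other two with the shorter; in nine further pairs the barrier differs though that distance does not.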